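`CC(C)(C)[C-:3]([N+:8]#[C:1]C)[C:2](C)=[O:7]`

Start with the groups. C3 carries a tert-butyl group, the nitrogen N8 and the acetyl carbon C2, and it holds the formal negative charge. C2 carries a methyl group and the carbonyl oxygen O7. N8 holds the formal positive charge and is triple-bonded to C1, which carries a methyl group. The step as drawn is `CC(C)(C)[C-:3]([N+:8]#[C:1]C)[C:2](C)=[O:7]>>CC(C)(C)[c:3]1[n:8][c:1](C)[o:7][c:2]1C`. The step drawn here, read from left to right, is a ring closure of a C-acyl nitrile ylide to an oxazole. The open chain O7, C2, C3, N8, C1 has its two ends at the carbonyl oxygen and the methyl-bearing carbon. C1-O7 forms between those ends. C2-O7 drops to a single bond. C3-C2 rises to a double bond in the drawn ring. C1-N8, triple in the reactant, is a double bond in that same drawing. The product has a new five-membered ring with both formal charges gone: C1 now bears O7, N8 and its methyl group, while C2 bears O7 and its methyl group and stands double-bonded to C3, which keeps the tert-butyl group. Counted from the reactant at its lowest located minimum: electronic energies, gas phase, geometries from B3LYP-D3(BJ)/def2-SVP throughout. Between B3LYP-D3(BJ)/def2-SVP and B3LYP-D3(BJ)/def2-TZVP this step's barrier moves by -0.2 kcal/mol: from 6.3 kcal/mol to 6.1 kcal/mol. In its class the 53 steps computed alike have a median move of +0.3 kcal/mol; eight of ten moves range from -0.2 kcal/mol to +0.7 kcal/mol: this step lies at the lower edge of that span. The class's median move, +0.3 kcal/mol, is slight, and the allowance is what counts; for a next step computed alike, put the B3LYP-D3(BJ)/def2-TZVP barrier at the B3LYP-D3(BJ)/def2-SVP barrier plus the class's median, allowance 0.5 kcal/mol: of the steps counted, eight of ten or more bear that out. The bare distance between this step's two barriers is 0.2 kcal/mol; the sum comes to 6.6 kcal/mol with the median, 0.5 kcal/mol away: within the allowance; here the barrier at B3LYP-D3(BJ)/def2-SVP taken as it is lies nearer than the sum. The 53 steps counted include this step.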